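What can be read off the drawings before any number is asked for? In `F[C:6](=[CH2:2])[CH:4]=[O:9].C1CO[CH:5]=[CH:1]C1>>F[C:6]1=[CH:4][O:9][C@H:1]2CCCO[C@H:5]2[CH2:2]1` the enal `[CH2:2]=[C:6](F)[CH:4]=[O:9]` meets the cyclic enol ether `[CH:1]1=[CH:5]OCCC1`. C2-C5 forms and O9-C1 forms, and a ring of six atoms closes. The second reaction starts from `[CH2:2]=[C:6](Cl)[CH:4]=[O:9]` and has chlorine where the other has fluorine. The halogen sits on C6. C6 itself receives no new bond; it is bonded to C2, which does, and to C4, which is bonded to O9.

What would one guess from that alone? The forecaster pictured negative charge gathering on the enal part, C6 included, as the enol ether attacks. It reasoned that both halogens pull electrons through the single-bond framework and should help in that way. The forecaster thought that the compact lone pairs of fluorine would repel the charge next to them and would push density back into the double bonds. Chlorine, in the forecaster's view, would be more polarizable and would tolerate that charge better. The forecaster expected the chloro member to have the lower barrier, and it expected the gap to be slight.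

Before any energy, the convention: unless something else is named, an energy here is an electronic energy at ωB97M-V/def2-TZVP on geometries from B3LYP-D3(BJ)/def2-SVP in the gas phase, and a barrier is counted from the separated molecules. Each member's transition state is the endo one; the exo paths are not compared here. On which member it is, the blind forecast that the chloro member would have the lower barrier holds: the barrier in electronic energy above the separated molecules at ωB97M-V/def2-TZVP//B3LYP-D3(BJ)/def2-SVP in the gas phase for the chloro member, 28.4 kcal/mol, is lower than that for the fluoro member, 31.5 kcal/mol. Stated as a difference, the barrier in electronic energy above the separated molecules at ωB97M-V/def2-TZVP//B3LYP-D3(BJ)/def2-SVP in the gas phase of the fluoro member lies 3.1 kcal/mol above that of the chloro member. The blind forecast of 1.5 kcal/mol for the gap by which the chloro member would lie below the other, both barriers taken in electronic energy above the separated molecules at ωB97M-V/def2-TZVP//B3LYP-D3(BJ)/def2-SVP in the gas phase, came out 1.6 kcal/mol too small, which counts as a hit.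

What has to be known about the two saddle points? A word on definitions: the charges are IAO charges and the bond orders are of Wiberg's kind, in the IAO basis, at B3LYP-D3(BJ)/def2-SVP. The bond next to the halogen is the one from C2. In the calculation, at the transition state of the fluoro member, O9-C1 is less advanced than C2-C5, and at the transition state of the chloro member, C2-C5 is further along than O9-C1. As to position along the path, the transition state is central in both members. Where do the members part? On the carbon beside C6, the charge on C2 at the transition state of the chloro member, -0.22 e, is more positive than that at the transition state of the fluoro member, -0.25 e. For the remaining quantities, the two members are about the same in the share of its change in bond order that C2-C5 has made, the share of its change in bond order that O9-C1 has made, the charge on O9, the charge on C5 and the charge on C1, all at the transition state. Where does each step end? Product against reactants, the reaction energy in electronic energy between the separate, relaxed molecules of the two sides at ωB97M-V/def2-TZVP//B3LYP-D3(BJ)/def2-SVP in the gas phase for the chloro member, -31.9 kcal/mol, is lower than that for the fluoro member, -24.5 kcal/mol. Does the ordering of barriers hang on the energy method? On the geometries' own footing, the barrier in electronic energy above the separated molecules at B3LYP-D3(BJ)/def2-SVP in the gas phase for the fluoro member, 23.6 kcal/mol, is higher than that for the chloro member, 20.6 kcal/mol.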